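`[CH2:3]=[N+:6]=[N-:9].Fc1cc(F)cc([C:4]#[CH:5])c1>>Fc1cc(F)cc([C:4]2=[CH:5][N:9]=[N:6][CH2:3]2)c1`

`[CH2:3]=[N+:6]=[N-:9].Fc1c(F)c(F)c([C:4]#[CH:5])c(F)c1F>>Fc1c(F)c(F)c([C:4]2=[CH:5][N:9]=[N:6][CH2:3]2)c(F)c1F`

Taken from left to right as drawn, each of the two reactions is a 1,3-dipolar cycloaddition of a diazo compound to an alkyne.

The 3,5-difluorophenyl member and the pentafluorophenyl member share the same diazomethane on the left-hand side, with C3 as its methylene carbon, N6 as its central nitrogen and N9 as its terminal nitrogen. The second molecule on the left-hand side of each member is an alkyne whose triple bond joins C4 to C5, with hydrogen on C5. The right-hand side of each member is a single molecule holding a five-membered ring of C3, C4, C5, N9 and N6. The two new bonds on the right-hand side are C3-C4 and N9-C5. C3-N6 drops to a single bond, and C4-C5 drops to a double bond. The formal charges on N6 and N9 are gone from the right-hand side. The one group that is changed is the fluorinated phenyl ring: 3,5-difluorophenyl in the 3,5-difluorophenyl member, pentafluorophenyl in the pentafluorophenyl member. On both sides of each reaction, this ring is bound directly to C4, an atom whose bonds change. In the 3,5-difluorophenyl member, hydrogen stands on the two ring carbons flanking the carbon bound to C4 and on the ring carbon opposite it, and fluorine stands on the remaining two. In the pentafluorophenyl member, fluorine stands on all five of these ring carbons. The fluorine atoms lie further off from C4, on the ring.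

Only the level changes; the reaction energies stay electronic and in the gas phase; either member's reaction energy is a difference between the separate, relaxed molecules of the two sides: right-hand side less left-hand side; the structures of reactants and products were optimised once, at B3LYP-D3(BJ)/def2-SVP, and both levels use them; two reaction energies within 1.0 kcal/mol of each other are too close to call; otherwise the more negative one is named as the lower. At B3LYP-D3(BJ)/def2-SVP the reaction energy of the 3,5-difluorophenyl member is -55.1 kcal/mol and that of the pentafluorophenyl member -56.8 kcal/mol; the difference comes to 1.7 kcal/mol, and the lower value belongs to the pentafluorophenyl member. At B3LYP-D3(BJ)/def2-TZVP the 3,5-difluorophenyl member shows a reaction energy of -50.2 kcal/mol, the pentafluorophenyl member one of -51.1 kcal/mol, 0.9 kcal/mol from each other: no lower member is named. Subtracting the 3,5-difluorophenyl member's reaction energy from the pentafluorophenyl member's gives the energy of a formal exchange: the pentafluorophenyl member's reaction forwards, the 3,5-difluorophenyl member's backwards. On going from B3LYP-D3(BJ)/def2-SVP to B3LYP-D3(BJ)/def2-TZVP the reaction energy of the 3,5-difluorophenyl member shifts by +4.9 kcal/mol, the one of the pentafluorophenyl member by +5.7 kcal/mol; that takes the difference from -1.7 kcal/mol to -0.9 kcal/mol: a change of 0.8 kcal/mol. For 566 counted pairs from 491 reactions of the class, this change of level shifts a reaction energy by 5.3 kcal/mol and the difference within a pair by 0.6 kcal/mol, median sizes; in eight pairs out of ten the difference changes by at most 1.2 kcal/mol; ranking is possible at B3LYP-D3(BJ)/def2-SVP for 448 pairs: at B3LYP-D3(BJ)/def2-TZVP the ranking comes out the same in 390, opposite in 3, too close to call in 55; this pair was itself counted for the class. On a further pair from this class, estimate the difference at B3LYP-D3(BJ)/def2-TZVP by the one at B3LYP-D3(BJ)/def2-SVP; eight times out of ten the two lie within 1.2 kcal/mol; in 390 of the 448 ranked pairs the lower member stays the same; single reaction energies are shifted at least twice as much, 5.3 kcal/mol against 0.6 kcal/mol in the median; the accuracy of either level is not what these counts test. Carried over unchanged, this pair's difference would be off by 0.8 kcal/mol, within the 1.2 kcal/mol allowed; at B3LYP-D3(BJ)/def2-SVP the lower reaction energy belongs to the pentafluorophenyl member; at B3LYP-D3(BJ)/def2-TZVP the call is too close.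

How often such an estimate holds was counted on some computed cases of the class; for further cases it may hold less often.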